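Which bonds have to be made and which broken, and between which named atoms? Read them off this reaction: `[H]/[N:4]=[CH:3]/[CH:5](N)[CH:1](C)[NH:6]N>>C/[CH:1]=[N:6]/N.N/[CH:5]=[CH:3]/[NH2:4]`. A hydrogen-nitrogen bond forms, a carbon-carbon bond breaks, a hydrogen-nitrogen bond breaks, a carbon-carbon single bond becomes a double bond, a carbon-nitrogen single bond becomes a double bond and a carbon-nitrogen double bond becomes a single bond: this step and the other members of its class, steps that start from one molecule, taken from a public data set and computed anew, share this pattern of bonds. In the steps of one class the same bonds change and the same ones share an atom; the members have at most 10 non-hydrogen atoms.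

Start with the bond to make: N4-H6 forms. Two bonds have to break: N6-H6 and C1-C5. What are you looking at? The reactant is a single open chain with no ring in it. At one end stands an imine, with N4 double-bonded to C3; N4 bears one further hydrogen, and C3 bears one hydrogen. C3 is bonded to C5, which bears an amino group and a hydrogen. C5 is bonded to C1, which bears a methyl group and a hydrogen. C1 also carries N6, and N6 bears H6 and an amino group. Where does H6 go? It passes to N4, and at the saddle point the reacting atoms N4, C3, C5, C1, N6 and H6 form a ring of six atoms. Breaking C1-C5 gives two molecules. In one, a hydrazone, C1-N6 rises to a double bond, with the methyl group on C1 and the amino group on N6. In the other, C5-C3 rises to a double bond and N4-C3 drops to a single bond: C5 bears its amino group, and C3 now bears N4 as an amino group with two hydrogens.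

Both barriers are electronic energies in the gas phase, counted from the minimum at the reactant end of the path, on geometries from B3LYP-D3(BJ)/def2-SVP. Between B3LYP-D3(BJ)/def2-SVP and ωB97M-V/def2-TZVP this step's barrier moves by +8.7 kcal/mol: from 32.0 kcal/mol to 40.7 kcal/mol. The class's own record, 46 steps computed alike: a median move of +7.7 kcal/mol, eight of ten from +5.1 kcal/mol to +9.6 kcal/mol: this step lies inside that span. What to allow for on a next step of this class computed alike: 2.6 kcal/mol around the barrier at B3LYP-D3(BJ)/def2-SVP with the class's median added, as in eight of ten or more of these steps. Left as it stands, this step's 32.0 kcal/mol at B3LYP-D3(BJ)/def2-SVP lies 8.7 kcal/mol from its barrier at ωB97M-V/def2-TZVP; adding the median gives 39.7 kcal/mol and leaves 1.0 kcal/mol: within the allowance. This step belongs to the 46 steps counted.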